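Student: How close can one get to the barrier and the transition-state geometry of this ring closure from the drawings alone?

Tutor: Let us take one forecast and go through it slowly. The forecaster saw the two drawn molecules, the list of bonds that change, and the name of the method. It saw no energy, no length and no bond order. To fix the names, partner A is `[CH2:8]=[N+:4](C)[N-:9]C(=O)OC`, which bears N4, C8 and N9, and partner B is `C[C:2]#[C:7]SC`, which bears C2 and C7. In the drawing of partner A, N4 carries a formal positive charge and a double bond to the methylene carbon C8, while N9 carries a formal negative charge and the ester group. In partner B, C7 bears the methylthio group and C2 a methyl group, and a triple bond joins them. The whole step is `COC(=O)[N-:9][N+:4](C)=[CH2:8].CS[C:7]#[C:2]C>>COC(=O)[N:9]1[N:4](C)[CH2:8][C:2](C)=[C:7]1SC`. C8-C2 forms and N9-C7 forms, so a five-membered ring closes in the product.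

Now the reasoning. The forecaster reasoned that the ester group would spread out the negative charge and make the dipole the electron-accepting side. It thought that the accepting character should be strongest at the methylene carbon. The forecaster argued that the methylthio group would push electron density to the remote alkyne carbon. From this pairing of ends it expected the carbon-carbon contact to be the shorter and the nitrogen-carbon contact the longer at the saddle point. For the height of the climb, the forecaster thought that a reactive dipole and a sulfur-bearing alkyne should ease the addition, while it expected the substituents on both alkyne carbons to add some cost. The forecaster assumed that the ring closure would release much energy, and it concluded that the transition state would therefore be early.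

On to the geometry. For the carbon-carbon contact, the optimised saddle point has a C8-C2 distance of 2.11 Å at the transition state, and the forecast of 2.15 Å for C8-C2 was 0.04 Å too long, which counts as a hit. The same structure shows an N9-C7 distance of 2.69 Å. Here the forecast of 2.40 Å for N9-C7 was 0.29 Å too short.

How far have the two bonds come at that point? One convention is needed for that: by bond order is meant the Wiberg bond order in the IAO basis, by charge the IAO charge, at B3LYP-D3(BJ)/def2-SVP. In these terms, C8-C2 has made 37% of its change in bond order at the transition state, and N9-C7 has made 13% of its change in bond order. On average the two forming bonds stand at 25% of their change in bond order. Regarding the position of the saddle point along the path, the blind forecast that the transition state would be early holds: this is an early transition state.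

What remains is the energy, and for it too a convention comes in: the level is M06-2X/def2-TZVP//B3LYP-D3(BJ)/def2-SVP in the gas phase and the energies are given in electronic energy, unless something else is named; a barrier is counted from the separated molecules. The reaction as a whole has a reaction energy in electronic energy between the separate, relaxed molecules of the two sides at M06-2X/def2-TZVP//B3LYP-D3(BJ)/def2-SVP in the gas phase that comes to -55.5 kcal/mol. The geometry method by itself yields a barrier of 1.7 kcal/mol in electronic energy above the separated molecules at B3LYP-D3(BJ)/def2-SVP in the gas phase. With the single-point energies on those geometries, the calculation gives a barrier of 9.4 kcal/mol in electronic energy above the separated molecules at M06-2X/def2-TZVP//B3LYP-D3(BJ)/def2-SVP in the gas phase. The blind forecast of 14.0 kcal/mol for the barrier in electronic energy above the separated molecules at M06-2X/def2-TZVP//B3LYP-D3(BJ)/def2-SVP in the gas phase was 4.6 kcal/mol too high.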